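The question is how high the barrier of the step `O=[C:1]=[CH:6]Cl.C1COC(C[CH:7]=[O:9])O1>>O=[C:1]1[C@H:6](Cl)[C@H:7](CC2OCCO2)[O:9]1` lies, how long the forming bonds are at the transition state, and where that point stands on the path. The forecaster could see the structures, the bonds that change, the level and the medium, and it could see no number of the calculation.

As drawn, from left to right, this step is a [2+2] cycloaddition of a ketene with a carbonyl compound to a beta-lactone. Partner A is `O=[C:1]=[CH:6]Cl`, which bears C1 and C6, and partner B is `[O:9]=[CH:7]CC1OCCO1`, which bears C7 and O9. Read off the drawing, C1 is the central carbon of partner A, double-bonded to its oxygen and to C6, and C6 bears the chlorine and one hydrogen. C7 is the carbonyl carbon of partner B, double-bonded to O9, and it carries a methylene group. That methylene group leads to a five-membered ring with two oxygens. The new bonds are C6-C7 and C1-O9. C6-C1 drops to a single bond, and C7-O9 drops to a single bond. The product holds a four-membered ring with one ring oxygen.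

The forecaster reasoned that a lone pair on O9 would attack C1. It expected the chlorine on C6 to make C1 more electrophilic. The forecaster judged that C1-O9 should be a partially formed bond at the transition state, and it expected C6-C7 to stay at a distance of incipient contact. It guessed one length for each of these bonds. The forecaster reasoned that bringing two molecules together in the gas phase would add an entropic cost to the barrier, and it guessed a figure from that. The forecaster concluded that the transition state would be central overall, since one bond would be far along and the other only starting.

Now the calculation. The saddle point carries a single imaginary frequency of 401i cm-1, and along the path the bonds change in one stage. The optimised structure has C6-C7 measuring 2.38 Å at the transition state, and the forecast of 2.40 Å for C6-C7 is 0.02 Å longer than the calculated value and counts as a hit. Across the other gap the saddle point shows C1-O9 measuring 1.76 Å, and the forecast of 1.90 Å for C1-O9 is 0.14 Å longer than the calculated value and counts as a hit. At the other end of the path the ring is closed, with C6-C7 measuring 1.55 Å at the product end of the path and C1-O9 measuring 1.37 Å.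

Between these two ends stand the bond orders. The charges are IAO charges and the bond orders are of Wiberg's kind, in the IAO basis, at B3LYP-D3(BJ)/def2-SVP. The saddle point has a C6-C7 bond order of 0.25 at the transition state and a C1-O9 bond order of 0.45. The two bonds drawn double in the partners show a C6-C1 bond order of 1.38 and a C7-O9 bond order of 1.43. C6-C7 has covered 26% of the way to its product bond order, and C1-O9 has covered 42% of the way to its product bond order. On average the two forming bonds stand at 34% of their change in bond order. On where the saddle point stands, the blind forecast that the transition state would be central does not hold: the transition state is early.

Across the two partners, partner B has given up 0.06 e of charge at the transition state, and partner A has taken up 0.06 e of charge at the transition state. Of the two orbital pairings, the gap from the HOMO of partner B to the LUMO of partner A at B3LYP-D3(BJ)/def2-SVP, 4.8 eV, is smaller than the gap from the HOMO of partner A to the LUMO of partner B at B3LYP-D3(BJ)/def2-SVP, 5.8 eV.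

The energies remain. Energies are given in free energy (low modes after Grimme, 1 M) at ωB97M-V/def2-TZVP//B3LYP-D3(BJ)/def2-SVP in the gas phase, unless something else is named, and a barrier is counted from the separated molecules. What the change of shape costs comes next: the electronic distortion energy of partner A at B3LYP-D3(BJ)/def2-SVP in the gas phase, 18.7 kcal/mol, is larger than that of partner B, 7.5 kcal/mol. In the energy balance of the saddle point, the 18.7 kcal/mol of electronic energy to distort partner A, the 7.5 kcal/mol of electronic energy to distort partner B and the electronic interaction energy of -12.9 kcal/mol between them add up to the barrier of 13.3 kcal/mol in electronic energy above the separated molecules at B3LYP-D3(BJ)/def2-SVP in the gas phase. Turning to the surroundings, going from the gas phase to the SMD (solvation model based on density) continuum model of acetonitrile at B3LYP-D3(BJ)/def2-SVP, in electronic energy, moves the barrier, counted from the separated molecules, by 0.6 kcal/mol, which counts as about the same. Over the whole step the calculation reaches a reaction energy of -21.2 kcal/mol in free energy (low modes after Grimme, 1 M) between the separate, relaxed molecules of the two sides at ωB97M-V/def2-TZVP//B3LYP-D3(BJ)/def2-SVP in the gas phase. Then the height itself: keeping the structures of the saddle point and of the minima on both sides as B3LYP-D3(BJ)/def2-SVP gave them, the barrier in free energy (low modes after Grimme, 1 M) above the separated molecules in the gas phase is 26.5 kcal/mol at B3LYP-D3(BJ)/def2-SVP, 32.3 kcal/mol at M06-2X/6-311+G(d,p), 29.5 kcal/mol at M06-2X/6-31G(d), 31.1 kcal/mol at ωB97X-D/def2-SVP and 31.7 kcal/mol at ωB97M-V/def2-TZVP. The blind forecast of 28.0 kcal/mol for the barrier in free energy (low modes after Grimme, 1 M) above the separated molecules at ωB97M-V/def2-TZVP//B3LYP-D3(BJ)/def2-SVP in the gas phase lies 3.7 kcal/mol under the calculated value.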